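`[H]/N=[CH:3]/[O:6]N(C)/[N:4]=[N:5]\[H]`

C3-N4 has to be made and C3-O6 has to be broken in `[H]/N=[CH:3]/[O:6]N(C)/[N:4]=[N:5]\[H]>>[H]/N=[CH:3]/[N+:4](N(C)[O-:6])=[N:5]/[H]`. In this step a carbon-nitrogen bond forms and a carbon-oxygen bond breaks; the steps of its class, steps that start from one molecule, taken from two public data sets and computed anew, all share this pattern of bonds between the same elements. The class takes in which changing bonds share an atom and leaves out all else in a structure; in size the members go up to 10 non-hydrogen atoms.

The reactant is a single open-chain molecule of seven non-hydrogen atoms, with no ring and no formal charge as drawn. C3 carries one hydrogen, is double-bonded to a terminal nitrogen that bears a hydrogen of its own, and is singly bonded to O6. O6 is singly bonded to a further nitrogen, which carries a methyl group and is singly bonded to N4. N4 has no hydrogen and is double-bonded to N5, the other end of the chain, which bears one hydrogen. Two atoms, O6 and the methyl-bearing nitrogen, stand between C3 and N4 in the chain. One bond forms and one bond breaks: the new bond C3-N4 joins the two ends of this stretch, and C3-O6 is lost in the same step. In the product, N4 has three neighbours, namely C3, N5 and the methyl-bearing nitrogen, and bears a positive formal charge. O6 is now a terminal atom on the methyl-bearing nitrogen and bears a negative formal charge.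

One level throughout, B3LYP-D3(BJ)/def2-SVP, gas phase, geometries and harmonic frequencies included; in this class one molecule passes through the saddle point; each barrier is taken from the minimum at the reactant end of the path. The energy that vibrations keep at absolute zero, the zero-point energy, differs between starting point and saddle point: that difference is added to the electronic barrier. For this step the calculation gives 46.5 kcal/mol in electronic energy and 45.0 kcal/mol with zero-point energy: its correction is -1.5 kcal/mol. 111 of this class's steps give a median correction of -1.9 kcal/mol; their middle four fifths span -2.2 kcal/mol to -1.4 kcal/mol; the step told here lies inside that range. With 1.9 kcal/mol taken off, the electronic barrier met the barrier with zero-point energy within 0.5 kcal/mol in at least four of five counted steps; the same serves for a further step of the class. Checked on this step itself: 44.6 kcal/mol from the rule, 45.0 kcal/mol from the calculation, a distance of 0.4 kcal/mol, inside the margin.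

How often such an estimate holds was counted on some computed cases of the class; for further cases it may hold less often.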